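Which bonds have to be made and broken in the step `COc1ccccc1[C:4]1=[CH:6][CH:3]=[CH:5][C@:7]1(C)[CH:9]=O>>COc1ccccc1[C:4]1=[C:7](C)[C@@H:5]([CH:9]=O)[CH:3]=[CH:6]1`, and how high is its barrier? C9-C5 forms and C9-C7 breaks. These are the two bonds made or broken outright; four further ring bonds change their order. The step drawn here, read from left to right, is a [1,5]-sigmatropic shift of an acyl group around a cyclopentadiene ring.

The reactant is a five-membered carbocycle whose ring atoms run C4, C6, C3, C5, C7, with C7-C4 closing the ring. C6-C4 and C3-C5 are its two drawn double bonds. C7 is the one saturated ring atom and a stereocentre: it bears a methyl group and a formyl group, whose carbon is C9. C4 carries an ortho-methoxyphenyl group, a benzene ring with a methoxy group beside the point of attachment, and this group takes no part in the bond changes as drawn. C6, C3 and C5 each carry one hydrogen. C9 keeps its oxygen and its hydrogen in both structures. C7 and C5 are ring neighbours, and the single bond between them is drawn on both sides of the step.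

In the ring, C7-C4 and C3-C6 rise to double bonds, while C5-C3 and C6-C4 drop to single bonds. The product `COc1ccccc1[C:4]1=[C:7](C)[C@@H:5]([CH:9]=O)[CH:3]=[CH:6]1` has C5 as its saturated ring atom and new stereocentre, bearing the formyl group and one hydrogen, while C7 now holds its methyl group on a ring double bond.

Counted from the reactant at its lowest located minimum: electronic energies, gas phase, geometries from B3LYP-D3(BJ)/def2-SVP throughout. 15.4 kcal/mol at B3LYP-D3(BJ)/def2-SVP, 14.8 kcal/mol at B3LYP-D3(BJ)/def2-TZVP: this step's barrier moves by -0.6 kcal/mol between the two. Over 136 steps of the class, computed alike, that change has a median of +0.3 kcal/mol; its middle eight tenths run from -0.4 kcal/mol to +0.8 kcal/mol: this step lies under the lower end of that span. The class's median move, +0.3 kcal/mol, is small: what counts on a next step of this class computed alike is the allowance: the barrier at B3LYP-D3(BJ)/def2-SVP with the median added came within 0.7 kcal/mol of the barrier at B3LYP-D3(BJ)/def2-TZVP in eight of ten or more of these steps. For this step the sum is 15.7 kcal/mol and the barrier at B3LYP-D3(BJ)/def2-TZVP 14.8 kcal/mol: 0.9 kcal/mol apart, outside the allowance; taken as it is, the barrier at B3LYP-D3(BJ)/def2-SVP misses that at B3LYP-D3(BJ)/def2-TZVP by 0.6 kcal/mol; this step is one of the 136 steps counted.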